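A: Take the bonds in `C[C:6](=[O:3])[C-:2](C)[N+:8]#[C:4]c1ccco1>>C[c:6]1[o:3][c:4](-c2ccco2)[n:8][c:2]1C`. C4-O3 is the one new bond, and it closes the ring. Written with localised bonds, C6-O3 drops to a single bond and C2-C6 rises to a double bond. C4-N8 is drawn triple on the left and double on the right.

B: What sits where on the left?

A: C2 bears a methyl group and the formal negative charge, and N8 bears the formal positive charge. C6 carries a methyl group and the carbonyl oxygen O3, and C4 carries a furan ring. The new ring has five atoms.

B: As drawn, from left to right, this step is a ring closure of a C-acyl nitrile ylide to an oxazole.

A: How high is the saddle point on the way to C4-O3, and how far does that figure depend on the kind of energy and on the zero?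

B: Start with the plain convention. Unless something else is named, barriers are counted from the reactant at its lowest located minimum and given in electronic energy, in the gas phase, at ωB97M-V/def2-TZVP//B3LYP-D3(BJ)/def2-SVP. On that footing the step has a barrier that comes to 3.8 kcal/mol above the reactant at its lowest located minimum, in electronic energy at ωB97M-V/def2-TZVP//B3LYP-D3(BJ)/def2-SVP in the gas phase.

A: And with the zero-point energy included?

B: The step then has a barrier that comes to 3.6 kcal/mol above the reactant at its lowest located minimum, in electronic energy with zero-point energy at ωB97M-V/def2-TZVP//B3LYP-D3(BJ)/def2-SVP in the gas phase.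

A: Enthalpy?

B: There the step has a barrier that comes to 3.0 kcal/mol above the reactant at its lowest located minimum, in enthalpy at ωB97M-V/def2-TZVP//B3LYP-D3(BJ)/def2-SVP in the gas phase.

A: Free energy?

B: The harmonic treatment gives a barrier that comes to 4.8 kcal/mol above the reactant at its lowest located minimum, in free energy (harmonic, 1 atm) at ωB97M-V/def2-TZVP//B3LYP-D3(BJ)/def2-SVP in the gas phase.

A: What happens to the soft vibrations in the treatment after Grimme?

B: That treatment gives each vibration an entropy between that of a harmonic oscillator and that of a free rotor, closer to the rotor the softer the vibration, and it leaves zero-point energy and enthalpy harmonic. For this ring closure it gives a barrier that comes to 4.3 kcal/mol above the reactant at its lowest located minimum, in free energy (low modes after Grimme, 1 atm) at ωB97M-V/def2-TZVP//B3LYP-D3(BJ)/def2-SVP in the gas phase.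

A: And the standard state?

B: At the molar standard state, the harmonic treatment gives a barrier that comes to 4.8 kcal/mol above the reactant at its lowest located minimum, in free energy (harmonic, 1 M) at ωB97M-V/def2-TZVP//B3LYP-D3(BJ)/def2-SVP in the gas phase. The treatment after Grimme gives a barrier that comes to 4.3 kcal/mol above the reactant at its lowest located minimum, in free energy (low modes after Grimme, 1 M) at ωB97M-V/def2-TZVP//B3LYP-D3(BJ)/def2-SVP in the gas phase.

A: All of these count from the reactant at its lowest located minimum. Is there another zero?

B: The minimum at the reactant end of the path is a starting point of its own, and from it the step has a barrier that comes to 1.2 kcal/mol above the minimum at the reactant end of the path, in electronic energy at ωB97M-V/def2-TZVP//B3LYP-D3(BJ)/def2-SVP in the gas phase.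

A: Where does the step lead?

B: The path has a reaction energy of -41.3 kcal/mol between the minima at the two ends of the path, in electronic energy at B3LYP-D3(BJ)/def2-SVP in the gas phase. It also has a reaction energy of -49.5 kcal/mol between the minima at the two ends of the path, in electronic energy at ωB97M-V/def2-TZVP//B3LYP-D3(BJ)/def2-SVP in the gas phase.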